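`C/[N+:2]([O-:1])=[CH:6]/c1ccccc1Cl.CS[C:4]#[C:7]C`

Two bonds have to be made, C6-C4 and O1-C7, in `C/[N+:2]([O-:1])=[CH:6]/c1ccccc1Cl.CS[C:4]#[C:7]C>>CS[C:4]1=[C:7](C)[O:1][N:2](C)[C@@H:6]1c1ccccc1Cl`, and the drawing marks none as broken outright. C6-N2 drops to a single bond, and C4-C7, drawn as a triple bond on the left, is drawn as a double bond on the right. As drawn, from left to right, this step is a 1,3-dipolar cycloaddition of a nitrone to an alkyne.

On the left, N2 carries a methyl group, a formal positive charge and O1, which bears a formal negative charge. C6 holds one hydrogen and an aryl ring with chlorine beside the point of attachment. In the second reactant, C4 carries the methylthio group and C7 the methyl group. The new bonds therefore join C6 to the sulfur-bearing carbon and O1 to the methyl-bearing carbon. The product is a ring of five atoms, C4, C7, O1, N2 and C6, with no formal charges left.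

The saddle point and the minima on both sides were optimised at B3LYP-D3(BJ)/def2-SVP in the gas phase, and at the saddle point the reacting atoms form a ring of five atoms. Every other level here is a single point on those structures. How high is the barrier at the geometry's own level? What do PBE0-D3(BJ)/def2-SVP and PBE0-D3(BJ)/def2-TZVP give for this saddle point, and how far does each value lie from the first one?

Unless the sentence names something else, read every energy as electronic energy at B3LYP-D3(BJ)/def2-SVP in the gas phase and every barrier as measured from the separated molecules. For the geometry's own level, the calculation gives an 8.5 kcal/mol barrier in electronic energy above the separated molecules at B3LYP-D3(BJ)/def2-SVP in the gas phase. The first single point yields a 7.8 kcal/mol barrier in electronic energy above the separated molecules at PBE0-D3(BJ)/def2-SVP//B3LYP-D3(BJ)/def2-SVP in the gas phase. The second single point yields a 12.4 kcal/mol barrier in electronic energy above the separated molecules at PBE0-D3(BJ)/def2-TZVP//B3LYP-D3(BJ)/def2-SVP in the gas phase.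

The two ends of the step are treated in the same order of levels. The computed starting value is a -47.4 kcal/mol reaction energy in electronic energy between the separate, relaxed molecules of the two sides at B3LYP-D3(BJ)/def2-SVP in the gas phase. The first single point on the minima yields a -54.3 kcal/mol reaction energy in electronic energy between the separate, relaxed molecules of the two sides at PBE0-D3(BJ)/def2-SVP//B3LYP-D3(BJ)/def2-SVP in the gas phase. The second yields a -47.9 kcal/mol reaction energy in electronic energy between the separate, relaxed molecules of the two sides at PBE0-D3(BJ)/def2-TZVP//B3LYP-D3(BJ)/def2-SVP in the gas phase.

Now the barrier again, level by level, as a shift. For the first single point, with B3LYP-D3(BJ)/def2-SVP as the reference, PBE0-D3(BJ)/def2-SVP//B3LYP-D3(BJ)/def2-SVP moves the barrier, counted from the separated molecules, by no more than 0.7 kcal/mol, in electronic energy in the gas phase: the two values count as about the same. For the second, with B3LYP-D3(BJ)/def2-SVP as the reference, PBE0-D3(BJ)/def2-TZVP//B3LYP-D3(BJ)/def2-SVP gives a barrier, counted from the separated molecules, that is 3.9 kcal/mol higher, in electronic energy in the gas phase.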